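`C[C@@H:2]1[C:8](=[O:7])[CH2:6][CH:3]=[C:4]1c1ccccc1F>>C/[CH:2]=[C:4](/c1ccccc1F)[CH:3]=[CH2:6].[C-:8]#[O+:7]`

`C[C@H:2]1[C:8](=[O:7])[CH2:6][CH:3]=[C:4]1Cc1ccccc1>>C/[CH:2]=[C:4](/Cc1ccccc1)[CH:3]=[CH2:6].[C-:8]#[O+:7]`

Read from left to right, both reactions drawn here are of one class: each is a cheletropic loss of carbon monoxide from a cyclic ketone to a diene.

Common to the 2-fluorophenyl member and the benzyl member is a five-membered cyclic ketone with one carbon-carbon double bond in the ring. The labelled atoms are alike in both: the carbonyl carbon C8 carries O7 and is bonded to C2 and C6; C2 bears a methyl group and a hydrogen; C6 is a methylene carbon; C3 bears one hydrogen and is double-bonded to C4, which closes the ring through its bond to C2. Two bonds break, C2-C8 and C6-C8, and both belong to C8. No bond forms between atoms that were apart. C2-C4 rises to a double bond, C3-C6 rises to a double bond, and C4-C3 drops to a single bond. C8 leaves with O7, and C8-O7, drawn double in the ketone, is drawn triple in carbon monoxide. The one group that is changed sits on C4. In the 2-fluorophenyl member, a benzene ring is attached directly to C4, with fluorine on the ring carbon next to the point of attachment; in the benzyl member, a methylene carbon stands between C4 and an unsubstituted phenyl ring. C4 is an end of neither breaking bond; it is bonded to C2, an end of C2-C8, and it is an atom of both C2-C4 and C4-C3. The products are carbon monoxide and an open-chain conjugated diene that keeps the methyl group on C2 and the changed group on C4.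

No structure is optimised anew for either level: the geometries are those of B3LYP-D3(BJ)/def2-SVP; the numbers compared are electronic energies in the gas phase; two barriers that lie 1.0 kcal/mol or less apart count as too close to call; the zero of both barriers is the reactant at its lowest located minimum.

For the 2-fluorophenyl member the barrier at B3LYP/def2-SVP is 58.2 kcal/mol, for the benzyl member it is 59.3 kcal/mol; the 2-fluorophenyl member's is the lower by 1.1 kcal/mol.

The barriers at B3LYP-D3(BJ)/def2-SVP are 57.3 kcal/mol for the 2-fluorophenyl member and 57.4 kcal/mol for the benzyl member, a gap of 0.1 kcal/mol: too close to call.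

Going from B3LYP/def2-SVP to B3LYP-D3(BJ)/def2-SVP, the barrier of the 2-fluorophenyl member moves by -0.9 kcal/mol, that of the benzyl member by -1.9 kcal/mol; the benzyl member's barrier less the 2-fluorophenyl member's makes a gap of +1.1 kcal/mol before the change and of +0.1 kcal/mol after, a move of 1.0 kcal/mol.

Across 320 counted pairs of 264 reactions in this class, the same change of level moves a barrier by 1.0 kcal/mol in the median and a pair's gap by 0.3 kcal/mol, sizes without sign; eight of ten gaps move by 0.6 kcal/mol or less; among the 129 pairs with a called gap at B3LYP/def2-SVP the order is the same at B3LYP-D3(BJ)/def2-SVP for 110, the other way round for none and too close to call for 19; this pair is among those counted.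

Where a further pair of the class comes in, the estimate of the gap at B3LYP-D3(BJ)/def2-SVP is the gap at B3LYP/def2-SVP, to within 0.6 kcal/mol in eight cases of ten; a barrier by itself moves by 1.0 kcal/mol in the median, at least twice as far as a gap (0.3 kcal/mol); these numbers are on the change of level alone, not on how true either level is.

This pair's own move of the gap, 1.0 kcal/mol, lies beyond the 0.6 kcal/mol of eight in ten; the 2-fluorophenyl member has the lower barrier at B3LYP/def2-SVP; at B3LYP-D3(BJ)/def2-SVP the two are too close to call.

How often such an estimate holds was counted on some computed cases of the class; for further cases it may hold less often.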